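`O=[C:6]1[CH:4]=[CH:9][C@H:5]1c1ccco1`

A furan ring sits on C5, joined through the ring carbon next to its oxygen, and a carbonyl oxygen sits on C6 in the step `O=[C:6]1[CH:4]=[CH:9][C@H:5]1c1ccco1>>O=[C:6]=[CH:4]/[CH:9]=[CH:5]\c1ccco1`. As drawn, from left to right, this step is an electrocyclic ring opening of a cyclobutenone to a vinylketene. The reactant holds a four-membered carbocycle made up of C6, C4, C9 and C5. C6 is the ketone carbon, C4 and C9 each carry one hydrogen and share the double bond of the ring, and C5 is a stereocentre bearing one hydrogen and the furan ring. The product is an open chain running from the oxygen through C6, C4, C9 and C5 to the furan ring. C6-C5 breaks, which opens the ring and leaves C6 and C5 unbonded. No two atoms that stand apart in the reactant are bonded in the product. C6-C4 rises to a double bond, and C6 is now the central carbon of a ketene, doubly bonded to both C4 and oxygen. C9-C5 rises to a double bond, and C4-C9 drops to a single bond. C5 is now an alkene carbon, and the new double bond is drawn with C4 and the furan ring cis. All energies are electronic energies in the gas phase; the geometries come from B3LYP-D3(BJ)/def2-SVP and stay the same at both levels; each reaction energy is taken between the minima at the two ends of the path. From M06-2X/def2-TZVP to ωB97M-V/def2-TZVP this step's reaction energy goes from -9.5 kcal/mol to -6.3 kcal/mol: a shift of +3.2 kcal/mol. Among the 127 steps counted for this class, the median shift is +2.6 kcal/mol, with eight of ten between +2.1 kcal/mol and +3.4 kcal/mol; this step is among those counted and lies inside that span. On a further step of the class, add 2.6 kcal/mol to its reaction energy at M06-2X/def2-TZVP to estimate the one at ωB97M-V/def2-TZVP, with a margin of 0.8 kcal/mol, as far as that span reaches from the median; the margin tells how well the one level can stand in for the other in this class, not how accurate either is. On this step: -9.5 kcal/mol plus 2.6 kcal/mol gives -6.9 kcal/mol, where ωB97M-V/def2-TZVP gives -6.3 kcal/mol; the two values lie 0.6 kcal/mol apart, inside the margin.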